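Here is the reaction on the board today: `C[C:9]1=[CH:12][CH:13]=[C:10](c2ccncc2)[CH2:8][CH2:5]1.Cl[C:2]#[CH:4]>>C[c:9]1[cH:12][cH:13][c:10](-c2ccncc2)[cH:8][cH:5]1.Cl[CH:2]=[CH2:4]`. Start with the bonds you have to make and break. H8-C8 and C5-H5 must break, and H8-C4 and H5-C2 must form. Where do those atoms sit? Take `C[C:9]1=[CH:12][CH:13]=[C:10](c2ccncc2)[CH2:8][CH2:5]1`: you have a six-membered carbon ring, C9 carries the methyl group, C10 carries a pyridine ring, and C5 and C8 are neighbours between them. Each of C5 and C8 gives up one hydrogen, H5 from C5 and H8 from C8. Now take `[CH:4]#[C:2]Cl`: C2 carries the chlorine, C4 carries its own hydrogen, and the two are joined by a triple bond. H5 has to land on C2 and H8 on C4. On the right you see what that makes: `Cc1ccc(-c2ccncc2)cc1`, the ring with both of those hydrogens gone, and `[CH2:4]=[CH:2]Cl`, with a double bond between C2 and C4. Notice that the methyl group and the pyridine ring keep their places on the ring on both sides of the arrow, and the chlorine stays on C2. As drawn, from left to right, this step is a transfer of two hydrogens from a cyclohexadiene to an alkyne, drawn as one step.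

Two things to keep in mind as you walk the path. Bond orders are Wiberg bond orders in the IAO basis. And energies are given in electronic energy at B3LYP-D3(BJ)/def2-SVP in the gas phase and a barrier is counted from the complex of the two partners, unless something else is named.

Keep your eye on H8 and H5, the two atoms that change partners. 24% of the way along the stretch of the path in which the bonds change, the electronic energy at B3LYP-D3(BJ)/def2-SVP in the gas phase lies 20.9 kcal/mol above the complex of the two partners; H8-C4 measures 1.78 Å (bond order 0.10), H5-C2 measures 1.76 Å (0.10), H8-C8 measures 1.12 Å (0.83), C5-H5 measures 1.12 Å (0.83).

Where does the transition state lie? The transition state lies at 45% of the stretch of the path in which the bonds change. How high does it stand? The calculation finds a barrier that comes to 26.4 kcal/mol above the complex of the two partners, in electronic energy at B3LYP-D3(BJ)/def2-SVP in the gas phase. A second level gives a barrier that comes to 35.9 kcal/mol above the complex of the two partners, in electronic energy at ωB97M-V/def2-TZVP//B3LYP-D3(BJ)/def2-SVP in the gas phase. Is that transition state early or late? Early or late is judged here by the bond orders: on average the four forming and breaking bonds have come 32% of their way at the transition state (early under 40%, late over 60%), which makes it early; the place on the way, in per cent of the stretch, is a second measure.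

What do C5-H5 and H8-C8 do along the path: do they change one after the other, or together? Along the path C5-H5 and H8-C8 change together. Along the path the bonds change in one stage. Which of those two is further along at the transition state? C5-H5 and H8-C8 are about equally far along at the transition state. And on the side of C2 and C4, which of H5-C2 and H8-C4 is further along there? At the transition state, H5-C2 and H8-C4 are about equally far along.

Now read H8-C4 and H5-C2 once more, with H8-C8 and C5-H5 beside them. 98% of the way along the stretch of the path in which the bonds change, the electronic energy at B3LYP-D3(BJ)/def2-SVP in the gas phase lies 31.7 kcal/mol below the complex of the two partners; H8-C4 measures 1.09 Å (bond order 0.90), H5-C2 measures 1.07 Å (0.87), H8-C8 measures 1.98 Å (0.03), C5-H5 measures 1.75 Å (0.06). At 98% of that stretch the path is not yet at its end: the energy there lies 27.6 kcal/mol above the minimum at the product end of the path. The calculation gives a reaction energy that comes to -59.3 kcal/mol between the minima at the two ends of the path, in electronic energy at B3LYP-D3(BJ)/def2-SVP in the gas phase.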